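`C[N-:3][N+:2]#[C:7]c1c(F)c(F)c(F)c(F)c1F.C1C[C:9](=[O:5])C1`

What does exchanging the group on C7, pentafluorophenyl in one reaction and cyclopropyl in the other, do to the reaction of a nitrile imine with cyclobutanone?

The ring in which the bonds change has five atoms, N3, N2, C7, O5 and C9, in the pentafluorophenyl member `C[N-:3][N+:2]#[C:7]c1c(F)c(F)c(F)c(F)c1F.C1C[C:9](=[O:5])C1>>C[N:3]1[N:2]=[C:7](c2c(F)c(F)c(F)c(F)c2F)[O:5][C:9]12CCC2` and in the cyclopropyl member `C[N-:3][N+:2]#[C:7]C1CC1.C1C[C:9](=[O:5])C1>>C[N:3]1[N:2]=[C:7](C2CC2)[O:5][C:9]12CCC2`. N3, N2 and C7 come from the nitrile imine, and O5 and C9 are the carbonyl atoms of the ketone. N3 carries a methyl group and a formal negative charge, and N2 a formal positive charge. Two bonds form, C7-O5 and N3-C9. O5-C9 drops to a single bond, and C7-N2 is drawn triple in the reactant and double in the product. C9 ends up shared between the new ring and the four-membered ring of the ketone.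

The group that varies stands directly on C7. C7 is one end of the new bond C7-O5. N3, one end of the other new bond, is separated from C7 by N2. In the one member, C7 carries a six-membered ring with five fluorine atoms; in the other, a three-membered ring of carbon. Two questions are open. How high is the barrier with each group? And what does each transition state look like, bond by bond?

The setting, unless another is named: electronic energy, ωB97M-V/def2-TZVP//B3LYP-D3(BJ)/def2-SVP, the gas phase, with a barrier measured from the separated molecules. For the barrier itself, going from the cyclopropyl member to the pentafluorophenyl member raises the barrier in electronic energy above the separated molecules at ωB97M-V/def2-TZVP//B3LYP-D3(BJ)/def2-SVP in the gas phase by 5.0 kcal/mol, from 2.9 kcal/mol to 7.9 kcal/mol.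

Now the transition states. Bond orders are Wiberg bond orders in the IAO basis, at B3LYP-D3(BJ)/def2-SVP. Where on the path does each one stand? In the calculation, the transition state is early in both members. The bond to ask about next is C7-O5, on the atom that carries the group, and then N3-C9 at the far end of the ring. How far has each of them come? The two members are about the same in the mean share of their change in bond order that the two forming bonds have made, the share of its change in bond order that C7-O5 has made and the share of its change in bond order that N3-C9 has made, all at the transition state.

How evenly do the two new bonds change in each member? The synchronicity at the transition state of the cyclopropyl member, 0.77, is smaller than that at the transition state of the pentafluorophenyl member, 0.85.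

Where does the step end, once the ring is closed? The reaction energy in electronic energy between the separate, relaxed molecules of the two sides at ωB97M-V/def2-TZVP//B3LYP-D3(BJ)/def2-SVP in the gas phase for the cyclopropyl member, -57.5 kcal/mol, is lower than that for the pentafluorophenyl member, -53.6 kcal/mol.

The two members also have a second pair of barriers: the barrier in electronic energy above the separated molecules at B3LYP-D3(BJ)/def2-SVP in the gas phase for the cyclopropyl member, 0.5 kcal/mol, is lower than that for the pentafluorophenyl member, 4.9 kcal/mol.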